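`[BH3-:6][NH3+:9].Fc1ccc([C:2](C2CC2)=[O:1])cc1`

Look at the two drawings before anything else. Ammonia borane, `[BH3-:6][NH3+:9]`, meets a ketone whose carbonyl carbon C2 carries a cyclopropyl ring and a fluorinated phenyl ring. The ketones are `[O:1]=[C:2](c1ccc(F)cc1)C1CC1` and `[O:1]=[C:2](c1ccccc1F)C1CC1`, and the fluorine is the one change between them. In the 4-fluorophenyl member it sits across the ring from the carbon joined to C2. In the 2-fluorophenyl member it sits on the ring atom right next to that carbon. In both members it stands off the reacting atoms, on a ring attached to C2. Two bonds form and two break: H6-C2 forms and B6-H6 breaks on one side, H9-O1 forms and H9-N9 breaks on the other.

The forecaster reasoned that the barrier would depend mainly on how electrophilic C2 was. From the para position the fluorine was expected to pull through the bonds and also to push electrons back into the ring, so the two effects should partly cancel. From the ortho position the pull should be felt more strongly at C2. The forecaster also reasoned that an ortho fluorine would twist the ring out of the carbonyl plane. That twist should weaken the conjugation and leave C2 more electrophilic. The forecaster concluded that the 2-fluorophenyl member would have the lower barrier, and it guessed a figure for the gap.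

Energies are given in electronic energy at ωB97M-V/def2-TZVP//B3LYP-D3(BJ)/def2-SVP in the gas phase, unless something else is named, and a barrier is counted from the separated molecules. On the direction of the effect, the blind forecast that the 2-fluorophenyl member would have the lower barrier holds: the barrier in electronic energy above the separated molecules at ωB97M-V/def2-TZVP//B3LYP-D3(BJ)/def2-SVP in the gas phase for the 4-fluorophenyl member, 8.9 kcal/mol, is higher than that for the 2-fluorophenyl member, 6.8 kcal/mol. The blind forecast of 1.5 kcal/mol for the gap by which the 2-fluorophenyl member would lie below the other, both barriers taken in electronic energy above the separated molecules at ωB97M-V/def2-TZVP//B3LYP-D3(BJ)/def2-SVP in the gas phase, came out 0.6 kcal/mol too small, which counts as a hit. In the calculation, the barrier in electronic energy above the separated molecules at ωB97M-V/def2-TZVP//B3LYP-D3(BJ)/def2-SVP in the gas phase of the 2-fluorophenyl member lies 2.1 kcal/mol below that of the 4-fluorophenyl member.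

Now to the transition states. By bond order is meant the Wiberg bond order in the IAO basis, at B3LYP-D3(BJ)/def2-SVP. The fluorine hangs on the ring attached to C2, and the hydrogen moving to that carbon is the one to ask about. For that hydrogen, at the transition state of the 4-fluorophenyl member, B6-H6 and H6-C2 are about equally far along, and at the transition state of the 2-fluorophenyl member, B6-H6 and H6-C2 are about equally far along. The hydrogen moving from nitrogen to oxygen is the next question. H9-O1 and H9-N9 are about equally far along at the transition state of the 4-fluorophenyl member, and H9-O1 and H9-N9 are about equally far along at the transition state of the 2-fluorophenyl member. Setting the two moving hydrogens side by side, at the transition state of the 2-fluorophenyl member, H9-O1 is less advanced than B6-H6, and at the transition state of the 2-fluorophenyl member, B6-H6 is further along than H9-N9. Now the four reacting bonds across the pair. The two members are about the same in the H9-O1 distance, the H6-C2 distance, the H9-N9 distance, the B6-H6 distance, the share of its change in bond order that H9-O1 has made, the share of its change in bond order that H6-C2 has made, the share of its change in bond order that H9-N9 has made and the share of its change in bond order that B6-H6 has made, all at the transition state.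

The step ends with the alcohol, `O[C@H](c1ccc(F)cc1)C1CC1` or `O[C@H](c1ccccc1F)C1CC1`, beside `BN`. As computed, the reaction energy in electronic energy between the separate, relaxed molecules of the two sides at ωB97M-V/def2-TZVP//B3LYP-D3(BJ)/def2-SVP in the gas phase for the 2-fluorophenyl member, -18.6 kcal/mol, is lower than that for the 4-fluorophenyl member, -15.8 kcal/mol. A second computed pair of barriers can be set beside the first: the barrier in electronic energy above the separated molecules at B3LYP-D3(BJ)/def2-SVP in the gas phase for the 4-fluorophenyl member, 3.7 kcal/mol, is higher than that for the 2-fluorophenyl member, 1.6 kcal/mol.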